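Start with what sits where in the two molecules in front of you, `O=[C:8]=[C:3](Cl)Cl` and `CC(C)(c1ccoc1)[C:1]#[CH:4]`. One molecule has C8 bearing the oxygen and C3 bearing both chlorine atoms. The other has C4 at the end of a triple bond, carrying one hydrogen. At the inner end of that triple bond stands C1, and its neighbour is a carbon bearing two methyl groups and a furan ring. So you have two carbons on each molecule, and each product as drawn holds a ring of four carbons.

In how many ways can those four carbons pair up? In two. Here is one pairing, the unsubstituted carbon to carbonyl carbon path: `O=[C:8]=[C:3](Cl)Cl.CC(C)(c1ccoc1)[C:1]#[CH:4]>>CC(C)(c1ccoc1)[C:1]1=[CH:4][C:8](=O)[C:3]1(Cl)Cl`. Its new bonds are C8-C4 and C3-C1. Here is the other, the substituted carbon to carbonyl carbon path: `O=[C:8]=[C:3](Cl)Cl.CC(C)(c1ccoc1)[C:1]#[CH:4]>>CC(C)(c1ccoc1)[C:1]1=[CH:4][C:3](Cl)(Cl)[C:8]1=O`. Its new bonds are C8-C1 and C3-C4. Compare the two products and you see the difference: C1, with its large substituent, ends up bonded to the chlorine-bearing C3 in one ring and to the carbonyl carbon C8 in the other.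

Before we follow them, a word on terms: by bond order is meant the Wiberg bond order in the IAO basis, by charge the IAO charge, at B3LYP-D3(BJ)/def2-SVP. Some things are common to both paths. Two bonds form on each, C3-C8 drops to a single bond, and the triple bond between C1 and C4 is drawn as a double bond in each product.

That leaves three open questions. How far has each new bond come at the transition state? What barrier does each path show? And what sets the two transition states apart?

Walk along the unsubstituted carbon to carbonyl carbon path as far as its transition state. C8-C4 stands at 49% of its change in bond order at the transition state of the unsubstituted carbon to carbonyl carbon path, while C3-C1 stands at 8% of its change in bond order. Now take the same walk on the substituted carbon to carbonyl carbon path. C8-C1 stands at 55% of its change in bond order at the transition state of the substituted carbon to carbonyl carbon path, while C3-C4 stands at 14% of its change in bond order.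

How high are these two transition states? Energies are given in electronic energy at ωB97M-V/def2-TZVP//B3LYP-D3(BJ)/def2-SVP in the gas phase and a barrier is counted from the separated molecules, unless something else is named. Set the two paths side by side, and going from the substituted carbon to carbonyl carbon path to the unsubstituted carbon to carbonyl carbon path lowers the barrier in electronic energy above the separated molecules at ωB97M-V/def2-TZVP//B3LYP-D3(BJ)/def2-SVP in the gas phase by 3.2 kcal/mol, from 17.0 kcal/mol to 13.8 kcal/mol. The unsubstituted carbon to carbonyl carbon path is favoured over the substituted carbon to carbonyl carbon path, of the paths computed.

And the products? The ring closes on both paths, and the reaction energy in electronic energy between the separate, relaxed molecules of the two sides at ωB97M-V/def2-TZVP//B3LYP-D3(BJ)/def2-SVP in the gas phase on the substituted carbon to carbonyl carbon path, -57.7 kcal/mol, and that on the unsubstituted carbon to carbonyl carbon path, -57.6 kcal/mol, are about the same.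

Now for what sets the transition states apart, one question at a time. Where do they stand along the path? The transition state is early in both paths. Which new bond has come further on each path? At the transition state of the unsubstituted carbon to carbonyl carbon path, C3-C1 is less advanced than C8-C4, and at the transition state of the substituted carbon to carbonyl carbon path, C3-C4 is less advanced than C8-C1.

What do the atoms themselves look like at these two points? Take the chlorine-bearing carbon: the charge on C3 at the transition state of the unsubstituted carbon to carbonyl carbon path, -0.21 e, is more negative than that at the transition state of the substituted carbon to carbonyl carbon path, -0.18 e. Take the carbonyl carbon in the same way: the charge on C8 at the transition state of the substituted carbon to carbonyl carbon path, 0.31 e, and that at the transition state of the unsubstituted carbon to carbonyl carbon path, 0.31 e, are about the same. Then turn to the two carbons of the triple bond, where the pairing differs. The calculation shows C4 with a charge of -0.18 e at the transition state of the unsubstituted carbon to carbonyl carbon path, beside C1 with a charge of 0.12 e. The other path has C4 with a charge of -0.11 e at the transition state of the substituted carbon to carbonyl carbon path, beside C1 with a charge of 0.03 e.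

Finally, you can set the gap beside a second pair of barriers: the barrier in electronic energy above the separated molecules at B3LYP-D3(BJ)/def2-SVP in the gas phase on the unsubstituted carbon to carbonyl carbon path, 6.3 kcal/mol, is lower than that on the substituted carbon to carbonyl carbon path, 8.8 kcal/mol.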